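The drawing settles which groups sit at the reacting atoms: `COC(=O)[C:3]#[N+:1][N-:4]C.C[C:2]#[C:8]C1OCCO1>>COC(=O)[c:3]1[n:1][n:4](C)[c:8](C2OCCO2)[c:2]1C`. C3 carries the ester group and N4 carries a methyl group, and N1 stands between them. In the alkyne, C2 carries a methyl group and C8 carries the cyclic acetal. Two bonds form, C3-C2 and N4-C8. C2 and C8 stay bonded to each other, so C3, N1, N4, C8 and C2 close a ring.

The step drawn here, read from left to right, is a 1,3-dipolar cycloaddition of a nitrile imine to an alkyne.

From the structures alone, this nitrile imine should be a reactive dipole. The forecaster reasoned that an alkyne substituted at both ends would add to the barrier. It also expected the acetal ring beside the forming N4-C8 bond to add some cost. The methyl group on N4 should do little to hinder the approach. For the whole step, the forecaster expected a strongly favourable energy. It reasoned that two strong sigma bonds would replace two weaker pi bonds. It also thought that forming the pyrazole ring would add to the driving force.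

Now the calculation. Here the level is ωB97M-V/def2-TZVP//B3LYP-D3(BJ)/def2-SVP in the gas phase, energies are told in electronic energy and a barrier is measured from the complex of the two partners, save where something else is named. The saddle point stands at a 12.7 kcal/mol barrier above the complex of the two partners, in electronic energy at ωB97M-V/def2-TZVP//B3LYP-D3(BJ)/def2-SVP in the gas phase. The blind forecast of 13.0 kcal/mol for the barrier in electronic energy above the complex of the two partners at ωB97M-V/def2-TZVP//B3LYP-D3(BJ)/def2-SVP in the gas phase turned out 0.3 kcal/mol too high, which counts as a hit.

Zero-point energy is the vibrational energy that a molecule keeps at absolute zero. With that term included, the saddle point stands at a 12.7 kcal/mol barrier above the complex of the two partners, in electronic energy with zero-point energy at ωB97M-V/def2-TZVP//B3LYP-D3(BJ)/def2-SVP in the gas phase. Going from electronic energy to electronic energy with zero-point energy at B3LYP-D3(BJ)/def2-SVP in the gas phase moves the barrier, counted from the complex of the two partners, by 0.0 kcal/mol: the two values count as about the same. Thermal terms come next, and enthalpy gives an 11.8 kcal/mol barrier above the complex of the two partners, in enthalpy at ωB97M-V/def2-TZVP//B3LYP-D3(BJ)/def2-SVP in the gas phase. Going from electronic energy to enthalpy at B3LYP-D3(BJ)/def2-SVP in the gas phase moves the barrier, counted from the complex of the two partners, by 0.9 kcal/mol: the two values count as about the same.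

The free energy brings a 15.1 kcal/mol barrier above the complex of the two partners, in free energy (harmonic, 1 atm) at ωB97M-V/def2-TZVP//B3LYP-D3(BJ)/def2-SVP in the gas phase. Going from electronic energy to free energy (harmonic, 1 atm) at B3LYP-D3(BJ)/def2-SVP in the gas phase raises the barrier, counted from the complex of the two partners, by 2.4 kcal/mol. The treatment of the low modes enters here, and the saddle point then stands at a 14.1 kcal/mol barrier above the complex of the two partners, in free energy (low modes after Grimme, 1 atm) at ωB97M-V/def2-TZVP//B3LYP-D3(BJ)/def2-SVP in the gas phase. Going from electronic energy to free energy (low modes after Grimme, 1 atm) at B3LYP-D3(BJ)/def2-SVP in the gas phase raises the barrier, counted from the complex of the two partners, by 1.4 kcal/mol. The standard state comes last: the harmonic treatment gives a 15.1 kcal/mol barrier above the complex of the two partners, in free energy (harmonic, 1 M) at ωB97M-V/def2-TZVP//B3LYP-D3(BJ)/def2-SVP in the gas phase, and the treatment of the low modes gives a 14.1 kcal/mol barrier above the complex of the two partners, in free energy (low modes after Grimme, 1 M) at ωB97M-V/def2-TZVP//B3LYP-D3(BJ)/def2-SVP in the gas phase.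

The path ends at the ring. The step shows a reaction energy that comes to -105.4 kcal/mol between the minima at the two ends of the path, in electronic energy at B3LYP-D3(BJ)/def2-SVP in the gas phase. The step also shows a reaction energy that comes to -109.7 kcal/mol between the minima at the two ends of the path, in electronic energy at ωB97M-V/def2-TZVP//B3LYP-D3(BJ)/def2-SVP in the gas phase. The blind forecast of -72.0 kcal/mol for the reaction energy in electronic energy between the minima at the two ends of the path at ωB97M-V/def2-TZVP//B3LYP-D3(BJ)/def2-SVP in the gas phase turned out 37.7 kcal/mol too high.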